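Let us start with what stands on the board. The step as drawn is `FC(F)(F)/[CH:6]=[CH:2]/[CH:5]=[CH2:4].O=C1C=CC(=O)[CH:9]=[C:3]1Br>>O=C1C=CC(=O)[C@@H:9]2[C@H:6](C(F)(F)F)[CH:2]=[CH:5][CH2:4][C@:3]12Br`. On the open chain, the trifluoromethyl group sits on C6, and the other end, C4, is a methylene end. On the ring, bromine sits on C3 and a hydrogen on C9, and each of those two carbons has a carbonyl carbon as its other ring neighbour. As drawn, from left to right, this step is a Diels-Alder reaction.

Now we read the changes off the drawing. C4-C3 is a new bond and C6-C9 is a new bond, so two bonds form. C5-C2 rises to a double bond. C4-C5, C2-C6 and C3-C9 each drop to a single bond. In the product, C3, C4, C5, C2, C6 and C9 make a new six-membered ring that shares C3-C9 with the old ring, with bromine still on C3 and the trifluoromethyl group still on C6.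

The saddle point and the minima on both sides were optimised at B3LYP-D3(BJ)/def2-SVP, and every other level here is a single point on those geometries. At the saddle point the reacting atoms form a ring of six atoms, and the transition state is endo. What is open can be put as questions. How high is the barrier at the level of the geometries? What does each other level give for the barrier and for the reaction energy, and what is the shift in the barrier?

Energies are given in electronic energy at B3LYP-D3(BJ)/def2-SVP in the gas phase, unless something else is named, and a barrier is counted from the separated molecules. Our starting point on the board is a barrier in electronic energy above the separated molecules at B3LYP-D3(BJ)/def2-SVP in the gas phase that comes to 9.9 kcal/mol. For the whole step, we write beside it a reaction energy in electronic energy between the separate, relaxed molecules of the two sides at B3LYP-D3(BJ)/def2-SVP in the gas phase that comes to -42.1 kcal/mol.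

Three further levels remain, and we take them one at a time. The calculation assigns to the first of them a barrier in electronic energy above the separated molecules at B3LYP/6-31G(d)//B3LYP-D3(BJ)/def2-SVP in the gas phase that comes to 24.4 kcal/mol. Going from B3LYP-D3(BJ)/def2-SVP to B3LYP/6-31G(d)//B3LYP-D3(BJ)/def2-SVP, in electronic energy in the gas phase, raises the barrier, counted from the separated molecules, by 14.5 kcal/mol. What about the reaction energy for this step? Here we note a reaction energy in electronic energy between the separate, relaxed molecules of the two sides at B3LYP/6-31G(d)//B3LYP-D3(BJ)/def2-SVP in the gas phase that comes to -26.8 kcal/mol.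

We wipe that corner of the board and write up the next level. Its entry is a barrier in electronic energy above the separated molecules at PBE0-D3(BJ)/def2-TZVP//B3LYP-D3(BJ)/def2-SVP in the gas phase that comes to 13.0 kcal/mol. Going from B3LYP-D3(BJ)/def2-SVP to PBE0-D3(BJ)/def2-TZVP//B3LYP-D3(BJ)/def2-SVP, in electronic energy in the gas phase, raises the barrier, counted from the separated molecules, by 3.1 kcal/mol. The entry for the two sides of the reaction is a reaction energy in electronic energy between the separate, relaxed molecules of the two sides at PBE0-D3(BJ)/def2-TZVP//B3LYP-D3(BJ)/def2-SVP in the gas phase that comes to -41.4 kcal/mol.

One level is left on the board. The same saddle point now carries a barrier in electronic energy above the separated molecules at ωB97X-D/def2-TZVP//B3LYP-D3(BJ)/def2-SVP in the gas phase that comes to 20.2 kcal/mol. Going from B3LYP-D3(BJ)/def2-SVP to ωB97X-D/def2-TZVP//B3LYP-D3(BJ)/def2-SVP, in electronic energy in the gas phase, raises the barrier, counted from the separated molecules, by 10.3 kcal/mol. The reaction energy completes the column, with a reaction energy in electronic energy between the separate, relaxed molecules of the two sides at ωB97X-D/def2-TZVP//B3LYP-D3(BJ)/def2-SVP in the gas phase that comes to -38.3 kcal/mol.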